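Two lactones stand side by side, `CC[C@@:4]1(c2ccccc2OC)[CH2:3][C:2](=O)[O:1]1` and `CCC(=O)[C@@:4]1(CC)[CH2:3][C:2](=O)[O:1]1`. Each has a four-membered ring with a carbonyl group in it, and one ring carbon carries an ethyl group and one further group. That further group is 2-methoxyphenyl in one member and propanoyl in the other. The carbon that bears it is C4, and C4 is itself a reacting atom: the varied group sits directly on it. In both members C3-C4 breaks and O1-C2 breaks. C4-O1 rises to a double bond and C3-C2 rises to a double bond, which leaves a ketone and ketene, as in `CC[C@@:4]1(c2ccccc2OC)[CH2:3][C:2](=O)[O:1]1>>CC[C:4](c1ccccc1OC)=[O:1].O=[C:2]=[CH2:3]`.

From these structures one would expect a partial positive charge on C4 at the transition state. The forecaster reasoned that a group sharing electron density with that centre would ease the opening. A group pulling density away should hinder it. The 2-methoxyphenyl group was thought to be a strong donor to such a centre, with the methoxy group feeding further density into the ring. The propanoyl group was thought to pull density from C4 and to destabilise the centre. The forecaster concluded that the 2-methoxyphenyl member would have the lower barrier, and that a definite gap would separate the two members.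

Unless something else is named, an energy here is an electronic energy at ωB97M-V/def2-TZVP on geometries from B3LYP-D3(BJ)/def2-SVP in the gas phase, and a barrier is counted from the reactant at its lowest located minimum. The blind forecast that the 2-methoxyphenyl member would have the lower barrier holds: the barrier in electronic energy above the reactant at its lowest located minimum at ωB97M-V/def2-TZVP//B3LYP-D3(BJ)/def2-SVP in the gas phase for the propanoyl member, 58.2 kcal/mol, is higher than that for the 2-methoxyphenyl member, 56.2 kcal/mol. The blind forecast of 7.0 kcal/mol for the gap by which the 2-methoxyphenyl member would lie below the other, both barriers taken in electronic energy above the reactant at its lowest located minimum at ωB97M-V/def2-TZVP//B3LYP-D3(BJ)/def2-SVP in the gas phase, came out 5.0 kcal/mol too large. In the calculation, the barrier in electronic energy above the reactant at its lowest located minimum at ωB97M-V/def2-TZVP//B3LYP-D3(BJ)/def2-SVP in the gas phase of the propanoyl member lies 2.0 kcal/mol above that of the 2-methoxyphenyl member.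

The changed group stands on C4. The bond to ask about next is C3-C4, then O1-C2. The bond orders are of Wiberg's kind, in the IAO basis and the charges are IAO charges, at B3LYP-D3(BJ)/def2-SVP. The calculation finds that C3-C4 is further along than O1-C2 at the transition state of the 2-methoxyphenyl member. Across the ring, the mean share of their change in bond order that the two breaking bonds have made at the transition state of the propanoyl member, 62%, is larger than that at the transition state of the 2-methoxyphenyl member, 54%. As to how evenly the bonds change, the synchronicity at the transition state of the propanoyl member, 0.89, is larger than that at the transition state of the 2-methoxyphenyl member, 0.70. On the position along the path, the transition state of the 2-methoxyphenyl member is central, and the transition state of the propanoyl member is late.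

Turning to the atoms of the ring, the charge on C3 at the transition state of the 2-methoxyphenyl member, -0.47 e, is more negative than that at the transition state of the propanoyl member, -0.44 e, and the charge on O1 at the transition state of the propanoyl member, -0.41 e, is more negative than that at the transition state of the 2-methoxyphenyl member, -0.37 e. The two members are about the same in the charge on C4 and the charge on C2, all at the transition state.

The step ends at the ketone and ketene, and the reaction energy in electronic energy between the separate, relaxed molecules of the two sides at ωB97M-V/def2-TZVP//B3LYP-D3(BJ)/def2-SVP in the gas phase for the 2-methoxyphenyl member, 30.6 kcal/mol, and that for the propanoyl member, 30.6 kcal/mol, are about the same. For the barriers once more, the barrier in electronic energy above the reactant at its lowest located minimum at B3LYP-D3(BJ)/def2-SVP in the gas phase for the 2-methoxyphenyl member, 48.5 kcal/mol, is lower than that for the propanoyl member, 52.6 kcal/mol.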